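Student: How does the small nitrone add into the carbon-hydrogen bond of this imine, and how high does the saddle point stand?

Begin with the drawn structures. The reactants are `[O-:8][NH+:7]=[CH2:9]` and `[H]/N=[CH:1]/C`. In the nitrone, C9 is a methylene carbon doubly bonded to N7, which bears one hydrogen and a formal positive charge, and O8 sits on N7 with a formal negative charge. In the imine, C1 bears a methyl group, the hydrogen H1 and a double bond to a nitrogen that holds one hydrogen. The product is `[H]/N=[C:1](/C)[CH2:9][NH:7][OH:8]`. Setting the two sides next to each other, C9-C1 forms, O8-H1 forms and C1-H1 breaks, while C9-N7 drops to a single bond. The atoms C1, H1, O8, N7 and C9 make a ring of five at the saddle point.

What would one expect from this alone? The forecaster reasoned that the bond from C1 to its hydrogen is strong and not acidic. It reasoned that C1 has to use essentially the same orbital for the leaving hydrogen and the incoming carbon, so the barrier should be high. The forecaster thought that the basic, negatively charged oxygen and the bonds won in the product would ease the step somewhat. For the geometry, the forecaster pictured H1 roughly in the middle between C1 and O8, with C1-H1 stretched to suit. It reasoned that the carbon-carbon bond could not develop until the orbital on C1 was freed, so C9-C1 should remain long, though the small ring would keep the carbons fairly close. The breaking of C1-H1 was therefore expected to be further along at the saddle point than the making of C9-C1.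

Bond orders (Wiberg, IAO basis) and IAO charges are ours, at B3LYP-D3(BJ)/def2-SVP on the geometries of the RGD1 data set. The saddle point and the energies are that set's own: electronic energies at B3LYP-D3/TZVP in the gas phase, each side as the set optimised it, each molecule on its own. The set assigned the saddle point to this reaction with a trained classifier, and it reports no path followed from it at a DFT level.

The optimised saddle point has lengths of 2.05 Å for C9-C1 and 1.32 Å for O8-H1 and 1.32 Å for C1-H1 at the transition state. For the carbon-carbon distance, the forecast of 2.15 Å for C9-C1 came out 0.10 Å too long, which counts as a hit. The forecast of 1.35 Å for C1-H1 came out 0.03 Å too long, which counts as a hit. How far has each bond come? In terms of bond order, C9-C1 has made 47% of its change in bond order, and C1-H1 has made 45% of its change in bond order. The third bond belongs beside them: O8-H1 has made 45% of its change in bond order. Concerning the two bonds at C1, the blind forecast that C1-H1 would be further along than C9-C1 at the transition state does not hold: C9-C1 and C1-H1 are about equally far along at the transition state. As to where the saddle point lies between the two sides, this is a central transition state.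

Now the energies. The calculation finds a barrier above the separate reactants that comes to 33.5 kcal/mol. On that height, the blind forecast of 45.0 kcal/mol for the barrier came out 11.5 kcal/mol too high. Comparing the two sides yields a -21.5 kcal/mol reaction energy. The way back faces a reverse barrier above the product that comes to 55.0 kcal/mol.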